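The bonds to be made and broken carry their atom labels in this scheme: `Br[C:4]#[N+:6][O-:2].FC(F)(F)/[N:9]=[CH:1]/c1ccccc1>>FC(F)(F)[N:9]1[C:4](Br)=[N:6][O:2][C@H:1]1c1ccccc1`. As drawn, from left to right, this step is a 1,3-dipolar cycloaddition of a nitrile oxide to an imine.

What do you have on the left? One molecule is the nitrile oxide, a chain of four atoms: bromine, C4, N6, O2. C4 carries the bromine and is drawn with a triple bond to N6. N6 carries a formal positive charge, and O2, at the end of the chain, carries a formal negative charge. Its partner is the imine. There C1 carries one hydrogen and a phenyl ring, and a double bond joins C1 to N9. N9 carries a trifluoromethyl group.

Which bonds are new? There are two. C4-N9 forms, and it joins the carbon end of the nitrile oxide to the imine nitrogen. O2-C1 forms, and it joins the oxygen end of the nitrile oxide to the imine carbon.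

Which bonds change their drawn order? C4-N6 drops to a double bond. N9-C1 drops to a single bond. O2-N6 is drawn as a single bond on both sides of the arrow. Does any link break outright? None does: each atom keeps every neighbour it had on the left.

What do you get on the right? You get an uncharged five-membered ring of N9, C4, N6, O2 and C1. In it C4 bears the bromine, N9 bears the trifluoromethyl group, and C1 bears the hydrogen and the phenyl ring as a stereocentre, drawn in one configuration.

Counted from the separated molecules; in this class two molecules meet at the saddle point; all at B3LYP-D3(BJ)/def2-SVP in the gas phase, the geometries and harmonic frequencies too. Zero-point energy is what a molecule's vibrations keep at absolute zero; a barrier takes in its change from starting point to saddle point. A correction of +0.3 kcal/mol leads from 5.6 kcal/mol in electronic energy to 5.9 kcal/mol with zero-point energy. Four in five of 57 counted reactions of the class show a correction from +0.5 kcal/mol to +1.4 kcal/mol, median +0.8 kcal/mol. What to try on a further reaction of the class: add 0.8 kcal/mol, allow a margin of 0.6 kcal/mol; at least four cases in five stayed inside that. Here: 5.6 kcal/mol plus 0.8 kcal/mol makes 6.4 kcal/mol, against 5.9 kcal/mol computed: 0.5 kcal/mol apart, inside the margin.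

How often such an estimate holds was counted on some computed cases of the class; for further cases it may hold less often.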